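Look at the groups in `CC(C)[C:2]#[N+:8][O-:7].C1[CH:6]=[CH:1]1>>CC(C)[C:2]1=[N:8][O:7][C@H:1]2C[C@@H:6]12`: an isopropyl group sits on C2, while C1 and C6 each carry one hydrogen and share a methylene bridge. As drawn, from left to right, this step is a 1,3-dipolar cycloaddition of a nitrile oxide to an alkene.

The nitrile oxide, `CC(C)[C:2]#[N+:8][O-:7]`, brings three reacting atoms in a row: C2, N8 and O7. C2 is triple-bonded to N8, N8 carries the formal plus charge, and O7 carries the formal minus charge. The isopropyl group is the only substituent on this chain. The atom next to C2 is the branching carbon of that group, which bears two methyl groups and one hydrogen. Neither N8 nor O7 has any other group attached.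

The alkene, `[CH:1]1=[CH:6]C1`, is cyclopropene: a three-membered ring made of C1, C6 and the methylene carbon, with C6-C1 as its double bond. The drawing gives this ring no substituent at all, so each alkene carbon has just its hydrogen and its two ring neighbours.

Two bonds form in this step. C2-C6 joins the nitrile oxide carbon to one alkene carbon, and O7-C1 joins the oxygen to the other. In the same step C2-N8 drops to a double bond and C6-C1 drops to a single bond. The formal charges on N8 and O7 are gone from the drawn product.

That product, `CC(C)[C:2]1=[N:8][O:7][C@H:1]2C[C@@H:6]12`, has a new five-membered ring of C2, N8, O7, C1 and C6, fused at C6-C1 to the three-membered ring. C2 now bears the isopropyl group, C6 and a double bond to N8, while C1 and C6 are the two stereocentres as drawn.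

Geometries from B3LYP-D3(BJ)/def2-SVP; on them electronic energies in the gas phase, barriers from the separated molecules. This step's barrier reads 11.1 kcal/mol at B3LYP/def2-SVP and 5.0 kcal/mol at B3LYP-D3(BJ)/def2-SVP, a move by -6.1 kcal/mol. The class's own record, 1,453 steps computed alike: a median move of -7.7 kcal/mol, eight of ten from -9.1 kcal/mol to -6.3 kcal/mol: this step lies over the upper end of that span. A next step of this class computed alike: its barrier at B3LYP/def2-SVP plus the class's median, give or take 1.4 kcal/mol, is what to expect at B3LYP-D3(BJ)/def2-SVP: it held in eight of ten or more of these steps. For this step the sum is 3.4 kcal/mol and the barrier at B3LYP-D3(BJ)/def2-SVP 5.0 kcal/mol: 1.6 kcal/mol apart, outside the allowance.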